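The forecaster saw the structures, the bonds that change, the level and the medium, and it saw no number of the calculation. The step as drawn is `[CH:5]#[N+:3][CH2-:9].c1coc([C:8]#[CH:6])c1>>c1coc([C:8]2=[CH:6][CH2:9][N:3]=[CH:5]2)c1`.

As drawn, from left to right, this step is a 1,3-dipolar cycloaddition of a nitrile ylide to an alkyne.

Partner A is `[CH:5]#[N+:3][CH2-:9]`, which bears N3, C5 and C9, and partner B is `[CH:6]#[C:8]c1ccco1`, which bears C6 and C8. C5 and C9 are the two ends of partner A, with N3 between them. C6 and C8 are the two carbons of the triple bond in partner B; C6 carries a hydrogen and C8 carries the furan ring. Two bonds form, C5-C8 and C9-C6. The drawn product holds a five-membered ring next to the furan ring.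

Which of the two contacts should be the tighter one at the saddle point? The forecaster reasoned that the filled orbital of partner A and the empty orbital of partner B would govern the approach. It expected the largest coefficients on C9 and C6 (probably mistakenly in the case of C9, since the filled orbital of this nitrile ylide is usually held to be largest on C5), and it thought that C6 would be open to attack as the unsubstituted end. The forecaster assumed that the furan ring would hold C5-C8 back. The tighter contact should then be C9-C6, with C5-C8 clearly longer.

What should the climb cost, and where on the path should the saddle point stand? The forecaster judged partner A to be a very reactive dipole with a small orbital gap to the alkyne. It expected an easy electronic climb, and it thought that the entropic cost of bringing two molecules together would lift the free-energy barrier above that. The forecaster expected an early transition state with long bonds and a slightly bent alkyne.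

Now the calculation, beginning with the route itself. The path runs in one stage, across a saddle point with a single imaginary frequency of 337i cm-1.

How long are the two contacts there? Take C5-C8 on its own: the optimised structure has a C5-C8 distance of 2.47 Å at the transition state. The forecast of 2.65 Å for C5-C8 is 0.18 Å longer than the calculated value.

The second contact comes next, and the same structure has a C9-C6 distance of 2.53 Å. The forecast of 2.20 Å for C9-C6 is 0.33 Å shorter than the calculated value. The guess that C9-C6 would be the tighter contact does not hold: C5-C8 is slightly the shorter of the two.

For scale, the finished ring has a C5-C8 distance of 1.48 Å at the product end of the path and a C9-C6 distance of 1.50 Å.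

How much of each new bond exists at the saddle point? Charges are IAO charges and bond orders are Wiberg bond orders in the IAO basis, at B3LYP-D3(BJ)/def2-SVP. The structure carries C5-C8 with a bond order of 0.18 at the transition state and C9-C6 with a bond order of 0.20. Measured against the ring, C5-C8 has covered 17% of the way to its product bond order, and C9-C6 has covered 19% of the way to its product bond order. C9-C6 and C5-C8 are about equally far along at the transition state. On average the two forming bonds stand at 18% of their change in bond order at the transition state. The blind forecast that the transition state would be early holds: the saddle point is early.

What happens meanwhile to the bonds already present? The saddle point shows C8-C6 with a bond order of 2.57 at the transition state and N3-C9 with a bond order of 1.48.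

Has charge crossed between the molecules by this point? In the calculation, partner A has given up 0.12 e of charge at the transition state, and partner B has taken up 0.12 e of charge at the transition state.

That leaves the energies. Unless something else is named, barriers are counted from the separated molecules and given in free energy (low modes after Grimme, 1 M), in the gas phase, at ωB97M-V/def2-TZVP//B3LYP-D3(BJ)/def2-SVP. Between the two ends of the step lies a reaction energy of -80.5 kcal/mol in free energy (low modes after Grimme, 1 M) between the separate, relaxed molecules of the two sides at ωB97M-V/def2-TZVP//B3LYP-D3(BJ)/def2-SVP in the gas phase.

What makes up the climb to the saddle point? Split into its parts, the 8.2 kcal/mol of electronic energy to distort partner A, the 6.6 kcal/mol of electronic energy to distort partner B and the electronic interaction energy of -9.8 kcal/mol between them add up to the barrier of 5.0 kcal/mol in electronic energy above the separated molecules at B3LYP-D3(BJ)/def2-SVP in the gas phase.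

Does a surrounding medium alter that climb? For a polar continuum the calculation has this: at B3LYP-D3(BJ)/def2-SVP, in electronic energy, the SMD (solvation model based on density) continuum model of acetonitrile in place of the gas phase raises the barrier, counted from the separated molecules, by 1.2 kcal/mol. For the other medium, at B3LYP-D3(BJ)/def2-SVP, in electronic energy, the SMD (solvation model based on density) continuum model of toluene in place of the gas phase moves the barrier, counted from the separated molecules, by 0.7 kcal/mol: the two values count as about the same.

How high is the barrier once free energy is counted? Across the methods, the barrier in free energy (low modes after Grimme, 1 M) above the separated molecules in the gas phase, always with the saddle point and the minima on both sides as optimised at B3LYP-D3(BJ)/def2-SVP, comes to 15.7 kcal/mol at B3LYP-D3(BJ)/def2-SVP, 15.9 kcal/mol at M06-2X/6-31G(d), 17.8 kcal/mol at ωB97X-D/def2-SVP, 19.6 kcal/mol at ωB97X-D/def2-TZVP and 18.0 kcal/mol at ωB97M-V/def2-TZVP. The blind forecast of 17.0 kcal/mol for the barrier in free energy (low modes after Grimme, 1 M) above the separated molecules at ωB97M-V/def2-TZVP//B3LYP-D3(BJ)/def2-SVP in the gas phase lies 1.0 kcal/mol under the calculated value and counts as a hit.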